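At the reactant end of the path stands `C[C@@H]1[C@@H](S(C)(=O)=O)[C@H:1]2[N:7]=[N:4][C@:9]1(C)[N:5]=[N:2]2`, a bicycle with two bridgehead carbons. C1 carries a hydrogen and C9 carries a methyl group. Three bridges run between them. One is the nitrogen pair N7 and N4, joined by a double bond, with N7 on C1 and N4 on C9. The second is the nitrogen pair N2 and N5, also joined by a double bond, with N2 on C1 and N5 on C9. The third is a two-carbon bridge: its carbon next to C1 bears the methylsulfonyl group, and its carbon next to C9 bears a methyl group.

The reaction written out is `C[C@@H]1[C@@H](S(C)(=O)=O)[C@H:1]2[N:7]=[N:4][C@:9]1(C)[N:5]=[N:2]2>>C[C@@H]1[C@@H](S(C)(=O)=O)[CH:1]=[N:7][N:4]=[C:9]1C.[N:2]#[N:5]`. Two bonds break and none forms: C9-N5 breaks and N2-C1 breaks. The pair N2 and N5 leaves as `N#N`, with a triple bond between the two atoms. In the ring that stays, C9-N4 rises to a double bond, C1-N7 rises to a double bond, and N7-N4 drops to a single bond. The ring product `CC1=NN=C[C@H](S(C)(=O)=O)[C@H]1C` has six ring atoms, four carbons and two nitrogens.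

Three things are open. How high is the barrier on the way from the bicycle to these two products? Where on the path does the transition state lie? And do C9-N5 and N2-C1 change together or one after the other?

The path is followed through those two bonds, and two conventions come in here. What follows is electronic energy at B3LYP-D3(BJ)/def2-SVP in the gas phase wherever nothing else is named, with each barrier counted from the minimum at the reactant end of the path. Bond orders are Wiberg bond orders in the IAO basis and charges are IAO charges.

What is there to look at near the reactant end? The bonds that tie N5 and N2 to the bridgeheads, C9-N5 on one side and N2-C1 on the other. 1% into the stretch of the path in which the bonds change, the electronic energy at B3LYP-D3(BJ)/def2-SVP in the gas phase stands at 1.5 kcal/mol above the minimum at the reactant end of the path; C9-N5 is 1.54 Å long (bond order 0.90), N2-C1 is 1.53 Å long (0.90).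

How high does the path go? The summit of the path is the transition state. The calculation finds a barrier of 8.6 kcal/mol in electronic energy above the minimum at the reactant end of the path at B3LYP-D3(BJ)/def2-SVP in the gas phase for this step. Beside it stands a barrier of 11.4 kcal/mol in electronic energy above the minimum at the reactant end of the path at ωB97M-V/def2-TZVP//B3LYP-D3(BJ)/def2-SVP in the gas phase.

Where on the path does this summit lie? The transition state lies at 28% of the stretch of the path in which the bonds change. Judged by how far the bond changes have come, the transition state is central.

The next place to look lies beyond the transition state, at the same two bonds, with C9 and C1 on one side and N5 and N2 on the other. 73% into the stretch of the path in which the bonds change, the electronic energy at B3LYP-D3(BJ)/def2-SVP in the gas phase stands at 10.7 kcal/mol below the minimum at the reactant end of the path; C9-N5 is 2.25 Å long (bond order 0.11), N2-C1 is 2.25 Å long (0.12).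

Which of the two bonds goes ahead, if either? C9-N5 and N2-C1 are about equally far along at the transition state. Along the path the bonds change in one stage, and along the path C9-N5 and N2-C1 change together.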